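The bonds to be made and broken can be read from the drawn reaction, `F[C:5]1=[CH:3][CH2:1]C[CH2:7]1>>F[C:5]1=[CH:7]C[CH:1]=[CH:3]1.[H][H]`. The step drawn here, read from left to right, is a loss of dihydrogen from a five-membered ring (a 1,4-elimination across the ring). Two bonds have to break, C1-H1 and C7-H7, and one has to form, H1-H7. The two hydrogen atoms that leave the ring end up joined to each other as `[H][H]`, and no other atom is lost or gained.

The starting molecule, `F[C:5]1=[CH:3][CH2:1]C[CH2:7]1`, is a cyclopentene carrying one fluorine. Its five ring atoms are all carbon. Four of them carry labels: C5, C3, C1 and C7. The fifth is an unlabelled methylene carbon standing between C1 and C7, and none of its bonds changes in this step. C5 bears the fluorine and has no hydrogen. C3 bears one hydrogen and is joined to C5 by the ring's only double bond. C1 is bonded to C3, and C7 is bonded to C5. Each of these two is a methylene carbon as drawn: C1 bears H1 and one hydrogen that stays, and C7 bears H7 and one hydrogen that stays. The hydrogens that leave therefore stand on the two ring carbons flanking the double bond, at the ends of the chain C1, C3, C5, C7.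

The product, `F[C:5]1=[CH:7]C[CH:1]=[CH:3]1`, is a fluorocyclopentadiene. In it, C1-C3 rises to a double bond, C5-C7 rises to a double bond, and C3-C5 drops to a single bond linking the two. C1 and C7 now bear one hydrogen each, C3 keeps its hydrogen, C5 keeps the fluorine, and the unlabelled methylene carbon keeps its two hydrogens.

B3LYP-D3(BJ)/def2-SVP, gas phase, for energies, geometries and harmonic frequencies alike; in this class one molecule passes through the saddle point, and both barriers count from the reactant at its lowest located minimum. Zero-point energy is what a molecule's vibrations keep at absolute zero; a barrier takes in its change from starting point to saddle point. In electronic energy 62.2 kcal/mol, with zero-point energy 57.1 kcal/mol: this reaction's correction comes to -5.1 kcal/mol. 159 reactions counted for the class: a median correction of -4.6 kcal/mol, four in five between -5.1 kcal/mol and -4.5 kcal/mol. For a further reaction of the class: its electronic barrier less 4.6 kcal/mol, margin 0.5 kcal/mol: enough in at least four of five counted reactions. 62.2 kcal/mol less 4.6 kcal/mol leaves 57.6 kcal/mol; computed: 57.1 kcal/mol; the gap, 0.5 kcal/mol, lies inside the margin.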